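`FC(F)(F)[C:6]([CH:8]=[C:3]=[O:5])=[O:9].Cl[C:10]#[CH:1]>>FC(F)(F)[c:6]1[cH:8][c:3](=[O:5])[c:10](Cl)[cH:1][o:9]1`

`Cl[C:6]([CH:8]=[C:3]=[O:5])=[O:9].Cl[C:10]#[CH:1]>>Cl[c:6]1[cH:8][c:3](=[O:5])[c:10](Cl)[cH:1][o:9]1`

Each of the two reactions drawn here, read from left to right, is a [4+2] cycloaddition of an alpha-oxoketene with an alkyne to a 4H-pyran-4-one.

The one change between the two structures stands on C6: the trifluoromethyl member carries a trifluoromethyl group there, the chloro member a chlorine atom. In both, the alpha-oxoketene is a short chain: O5 is double-bonded to C3, C3 is double-bonded to C8, C8 bears one hydrogen and is joined to C6, and C6 is double-bonded to O9. That makes C6 a ketone carbon in the trifluoromethyl member and an acid chloride carbon in the chloro member. The alkyne partner is the same in both members, a triple bond between C1, which bears hydrogen, and C10, which bears chlorine. Two bonds form, O9-C1 and C3-C10, and no bond breaks outright. C1-C10 goes from triple to double, C6-C8 rises to a double bond, O9-C6 drops to a single bond, and C8-C3 drops to a single bond. The changed group takes part in neither new bond: C6 lies next to O9, one end of the O9-C1 bond, and two bonds away from C3. Each product is a six-membered ring of O9, C1, C10, C3, C8 and C6, with O5 as a carbonyl oxygen on C3, chlorine on C10 and the varied group still on C6.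

Each structure is optimised at B3LYP-D3(BJ)/def2-SVP, and the harmonic frequencies are computed on it at the same level; both members' barriers are counted from the separated molecules; every barrier below is computed at B3LYP-D3(BJ)/def2-SVP in the gas phase; gaps of 1.0 kcal/mol or less are left uncalled; 298.15 K and 1 atm, ideal gas, are the conditions of the free energies; the free energy, unlike the electronic energy, counts that two separate molecules give up free motion to reach one saddle point.

In electronic energy the barrier is 17.0 kcal/mol for the trifluoromethyl member and 20.8 kcal/mol for the chloro member: the trifluoromethyl member has the lower barrier, by 3.8 kcal/mol.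

The trifluoromethyl member comes to a barrier of 29.1 kcal/mol in free energy, the chloro member to one of 32.1 kcal/mol; the trifluoromethyl member's is the lower by 3.0 kcal/mol.

From electronic energy to free energy the trifluoromethyl member's barrier moves by +12.1 kcal/mol and the chloro member's by +11.3 kcal/mol; the gap, the chloro member's barrier less the trifluoromethyl member's, goes from +3.8 kcal/mol to +3.0 kcal/mol: a move of 0.8 kcal/mol.

For the 299 pairs counted in this class, which 216 reactions make up, by size, the median move is 12.7 kcal/mol for a barrier and 0.5 kcal/mol for a gap, and eight gaps of ten move by 0.8 kcal/mol or less; of the 196 pairs whose gap is called in electronic energy, the order in free energy is the same in 170, the reverse in none and too close to call in 26; the count takes in this pair too.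

Where a further pair of the class comes in, the gap in electronic energy carries over to free energy as it is, within 0.8 kcal/mol in eight cases of ten; against a gap's 0.5 kcal/mol, a barrier's own median move is 12.7 kcal/mol: twice as much or more; how true the harmonic treatment is lies outside these numbers.

This pair's gap moves by 0.8 kcal/mol, within the allowance of 0.8 kcal/mol; the pair's order holds: the trifluoromethyl member has the lower barrier in electronic energy and in free energy.

How often such an estimate holds was counted on some computed cases of the class; for further cases it may hold less often.

Outside that comparison, on the same geometries, the more reliable ωB97M-V/def2-TZVP gives electronic barriers of 25.0 kcal/mol for the trifluoromethyl member and 28.5 kcal/mol for the chloro member.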